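`C[S@:7](=[O:6])[CH2:5]/[CH:1]=[CH:4]/c1cccnc1`

C4-O6 forms and C5-S7 breaks in the reaction `C[S@:7](=[O:6])[CH2:5]/[CH:1]=[CH:4]/c1cccnc1>>C[S:7][O:6][C@H:4](c1cccnc1)[CH:1]=[CH2:5]`. The step drawn here, read from left to right, is a [2,3]-sigmatropic rearrangement of an allylic sulfoxide or selenoxide (the Mislow-Evans type). The reactant is an allylic sulfoxide whose sulfur, S7, is stereogenic as drawn. S7 bears three groups: a methyl group, the oxygen O6 through a double bond, and the methylene carbon C5. C5 is joined to C1, which carries one hydrogen and a double bond to C4; that double bond is drawn trans. C4 carries one hydrogen and a pyridine ring, a ring of six atoms with one nitrogen. The ring is attached through a carbon separated from the nitrogen by one ring carbon, and none of its bonds changes. The methyl group stays on S7 in the same way. Three other bonds change their order as drawn. C1-C5 rises to a double bond. C4-C1 drops to a single bond. S7-O6 drops to a single bond. At the saddle point the reacting atoms S7, O6, C4, C1 and C5 form a ring of five atoms. The product is an isomer of the reactant, a sulfenate ester in which O6 links S7 to C4. S7 now bears just the methyl group and O6, and the stereogenic centre is C4, which bears O6, a hydrogen, the pyridine ring and a vinyl group ending in the methylene carbon C5. Barriers from the reactant at its lowest located minimum, in electronic energy, in the gas phase, on geometries optimised at B3LYP-D3(BJ)/def2-SVP. This step's barrier is 12.4 kcal/mol at B3LYP-D3(BJ)/def2-SVP and 19.7 kcal/mol at B3LYP-D3(BJ)/def2-TZVP: it moves by +7.3 kcal/mol. Over 63 steps of the class, computed alike, that change has a median of +5.6 kcal/mol; its middle eight tenths run from +2.4 kcal/mol to +6.9 kcal/mol: this step lies over the upper end of that span. The barrier at B3LYP-D3(BJ)/def2-SVP with the class's median added came within 3.2 kcal/mol of the barrier at B3LYP-D3(BJ)/def2-TZVP in eight of ten or more of these steps: allow for as much on a next step of the class. On this step itself 12.4 kcal/mol with the median added gives 18.0 kcal/mol, 1.7 kcal/mol from the 19.7 kcal/mol at B3LYP-D3(BJ)/def2-TZVP: within that allowance; that allowance is the span's longer side: a step can lie beyond the nearer end of the span and within the allowance; with nothing added the two barriers lie 7.3 kcal/mol apart; this step is itself among the 63 steps counted.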